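The groups on the reacting atoms can be read from the reaction as drawn, `[CH:8]#[N+:9][NH-:1].C/[CH:2]=[CH:3]/C#N>>C[C@@H:2]1[CH:8]=[N:9][NH:1][C@H:3]1C#N`. The step drawn here, read from left to right, is a 1,3-dipolar cycloaddition of a nitrile imine to an alkene. The nitrile imine has a hydrogen on C8, which is triply bonded to N9; N9 bears a formal positive charge and is joined to N1, which carries a hydrogen and a formal negative charge. In the alkene, drawn with its two substituents trans, C2 bears a methyl group and a hydrogen, and C3 bears a cyano group and a hydrogen. Two bonds form: C8-C2 and N1-C3. The C2-C3 double bond drops to a single bond, and C8-N9 drops to a double bond. At the saddle point the reacting atoms form a ring of five atoms. Both formal charges are absent from the product, in which C2 and C3 are stereocentres. No structure was relaxed in a solvent model: each such model acts on the gas-phase geometries as they are; all barriers rest on electronic energies from B3LYP-D3(BJ)/def2-SVP; each barrier stands above the separated molecules. The barrier of this step is 2.4 kcal/mol in the gas phase, 3.4 kcal/mol in a conductor-like polarizable continuum model of toluene; the shift with the change of medium is +1.0 kcal/mol. Among the steps counted for the class, 217 in all, the median shift of the barrier is +1.2 kcal/mol; eight of ten lie between +0.8 kcal/mol and +1.7 kcal/mol; this step belongs to those counted and lies within that span. Should a further step of the class come up, add 1.2 kcal/mol to the value in the gas phase, and the result estimates that step's barrier in the conductor-like model of toluene, in most cases within 0.5 kcal/mol, the span's greatest distance from the median; the margin tells how well the one medium's barrier can stand in for the other's, nothing on the continuum model's accuracy. With this step's own numbers the rule reads 2.4 kcal/mol plus 1.2 kcal/mol, or 3.6 kcal/mol, beside 3.4 kcal/mol computed in the conductor-like model of toluene, and that leaves 0.2 kcal/mol, inside the margin; without the 1.2 kcal/mol of the rule the gap is 1.0 kcal/mol.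

How often such an estimate holds was counted on some computed cases of the class; for further cases it may hold less often.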